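`CC(O)[C:3](=[CH2:9])[CH2:5][O:2]N.[H][H]`

This case is best approached by reading the substrate atom by atom, before anything is said about mechanism. C3 is an alkene carbon: it is doubly bonded to the terminal methylene C9, and it also carries C5 and a carbon bearing a hydroxyl group and a methyl group. C5 is a methylene group that joins C3 to O2, and O2 in turn carries an amino group. The second partner is dihydrogen, with its atoms named Ha and Hb. As drawn, the reaction is `CC(O)[C:3](=[CH2:9])[CH2:5][O:2]N.[H][H]>>CC(O)[C:3]([CH3:9])=[CH2:5].N[OH:2]`.

Comparing the two sides, C9-Ha and O2-Hb form, while Ha-Hb and C5-O2 break. C3-C5 rises to a double bond and C9-C3 drops to a single bond. The alkene on the product side therefore has its double bond between C3 and C5, and O2 leaves with its amino group and with Hb attached. At the transition state the reacting atoms Ha, Hb, O2, C5, C3 and C9 form a ring of six atoms.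

The forecaster reasoned that without a catalyst the organic framework alone would have to break the hydrogen-hydrogen bond. It argued that this strong, nonpolar bond would demand heavy distortion, and it expected a costly step. The forecaster thought the oxygen attached to nitrogen would be a reasonable leaving group, and it expected only modest help from the groups nearby. The forecaster pictured electron density shifting toward C5 as Ha began to bond to C9, and it expected this shift to push O2 away. It reasoned that Hb would become protic enough for capture by O2 only once Ha-Hb was strongly stretched. The forecaster concluded that C5-O2 would change before O2-Hb. Heavy stretching of the hydrogen molecule should place the transition state at a central position. The path should run as one continuous stage.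

For the energies that come next, barriers are counted from the complex of the two partners; unless something else is named they are given in electronic energy, in the gas phase, at B3LYP-D3(BJ)/def2-SVP. For the bonds, by bond order is meant the Wiberg bond order in the IAO basis, by charge the IAO charge.

Four bonds carry the account along the path: C9-Ha, O2-Hb, Ha-Hb and C5-O2. One place to look is the pair of contacts that must become bonds, C9-Ha and O2-Hb, read beside the two bonds that must break. 23% into the stretch of the path in which the bonds change, the electronic energy at B3LYP-D3(BJ)/def2-SVP in the gas phase stands at 31.5 kcal/mol above the complex of the two partners; C9-Ha is 2.33 Å long (bond order 0.01), O2-Hb is 1.86 Å long (0.06), Ha-Hb is 0.77 Å long (0.93), C5-O2 is 1.85 Å long (0.73).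

How high does the climb go? The calculation places the saddle point at a barrier of 59.8 kcal/mol in electronic energy above the complex of the two partners at B3LYP-D3(BJ)/def2-SVP in the gas phase. Beside it stands a barrier of 69.7 kcal/mol in electronic energy above the complex of the two partners at ωB97M-V/def2-TZVP//B3LYP-D3(BJ)/def2-SVP in the gas phase. The blind forecast of 55.0 kcal/mol for the barrier in electronic energy above the complex of the two partners at B3LYP-D3(BJ)/def2-SVP in the gas phase came out 4.8 kcal/mol too low.

Where on the path does this saddle point lie? The transition state comes at 72% of the stretch of the path in which the bonds change. The blind forecast that the transition state would be central holds: judged by how far the bond changes have come, the transition state is central.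

Do the bonds change together or one after the other? The two bonds at O2 are the pair to compare. C5-O2 reaches half of its change at 66% of the stretch of the path in which the bonds change, and O2-Hb reaches half of its change at 75% of that stretch. For the sequence of that pair, the blind forecast that C5-O2 would change before O2-Hb along the path has the numbers leaning its way: they put C5-O2 ahead, though not by enough on every measure for a firm call. Regarding the overall course of the path, the forecast that the path would run in one stage holds: the path runs in one stage.

What do the four bonds look like on the far side of the saddle point? 74% into the stretch of the path in which the bonds change, the electronic energy at B3LYP-D3(BJ)/def2-SVP in the gas phase stands at 59.5 kcal/mol above the complex of the two partners; C9-Ha is 1.67 Å long (bond order 0.34), O2-Hb is 1.34 Å long (0.41), Ha-Hb is 0.97 Å long (0.47), C5-O2 is 2.06 Å long (0.34). At 74% of that stretch the path is not yet at its end: the energy there lies 87.0 kcal/mol above the minimum at the product end of the path. The whole step carries a reaction energy of -27.5 kcal/mol in electronic energy between the minima at the two ends of the path at B3LYP-D3(BJ)/def2-SVP in the gas phase.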